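Which bonds have to be made and broken between the named atoms of `COc1ccccc1[S@@:4](=[O:5])[S:2][CH3:9]>>COc1ccccc1[S:4][OH:5].[S:2]=[CH2:9]`?

The step drawn here, read from left to right, is a syn elimination of a thiosulfinate over five centres, giving a thiocarbonyl compound and a sulfenic acid. H9-O5 forms, H9-C9 breaks and S2-S4 breaks. C9-S2 rises to a double bond, and S4-O5 drops to a single bond.

What does the reactant carry at these atoms? Its two sulfur atoms, S2 and S4, are joined to one another. S4 bears O5, drawn with a double bond, and an aryl ring, which has a methoxy group on the carbon next to the one bonded to S4. S4 is drawn as a stereocentre. S2 bears C9, a methyl carbon with H9 and two further hydrogens.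

What stands on the product side? H9 passes from C9 to O5. In the sulfenic acid, S4 is joined to the aryl ring and to O5, which bears the former H9. The other product is thioformaldehyde, made up of S2 and C9, with two hydrogens on C9.

Which atoms make up the ring at the saddle point? There the reacting atoms H9, C9, S2, S4 and O5 form a ring of five atoms.

The structures are the gas-phase ones throughout, and a solvent model is laid on them in single-point calculations; barriers are heights above the reactant at its lowest located minimum; the barriers told here are electronic energies, all at B3LYP-D3(BJ)/def2-SVP. This step has a barrier of 17.6 kcal/mol in the gas phase and one of 18.8 kcal/mol in a conductor-like polarizable continuum model of acetonitrile; the shift with the change of medium is +1.2 kcal/mol. Looking at all 89 counted steps of this class, this change of medium moves the barrier by +0.9 kcal/mol in the median; +0.1 kcal/mol to +1.5 kcal/mol covers eight of ten steps; this step is one of the counted; it lies within that span. For a further step that belongs to this class, the barrier in the gas phase plus 0.9 kcal/mol serves as the estimate of the one in the conductor-like model of acetonitrile; the margin on that is 0.8 kcal/mol, the span's greatest distance from the median; the margin tells how well the one medium's barrier can stand in for the other's, nothing on the continuum model's accuracy; the margin of this class is larger than half of its median shift (0.8 kcal/mol against 0.9 kcal/mol): in eight of ten counted steps the barrier shifts the same way, by +0.1 kcal/mol at one end and +1.5 kcal/mol at the other. On the present step 17.6 kcal/mol plus 0.9 kcal/mol comes out at 18.5 kcal/mol, beside 18.8 kcal/mol computed in the conductor-like model of acetonitrile, and that leaves 0.3 kcal/mol, inside the margin; the barrier in the gas phase, left as it is, lies 1.2 kcal/mol from the value computed in the conductor-like model of acetonitrile. Oxidised sulfur needs a larger basis than def2-SVP. On the same geometries the more reliable ωB97M-V/def2-TZVP gives this step a gas-phase barrier of 28.5 kcal/mol.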